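On the left of `CC[C:6]#[N+:9][N-:2]/[C:8](OC)=[N:1]/C>>CC[c:6]1[n:9][n:2][c:8](OC)[n:1]1C`, an ethyl group sits on C6, and C6 is tied by a triple bond to N9, which bears the formal plus charge. Next along comes N2 with the formal minus charge, then C8, which carries a methoxy group and a double bond to N1. N1 carries a methyl group. So the atoms of interest run in a chain: C6, N9, N2, C8, N1, with the ethyl group at one end and the methyl group at the other.

As drawn, from left to right, this step is a ring closure of an N-imidoyl nitrile imine to a 4H-1,2,4-triazole.

On the right the ethyl, methoxy and methyl groups stay on the same atoms, C6, C8 and N1, and the two formal charges are gone. Every atom on the left is still there on the right: one molecule closes on itself. The ring on the right has five members. N2 and N9 stand side by side in it and carry no group. The one bond drawn as new is C6-N1, which closes the ring. The rest of the chain is redrawn around it: C6-N9 is triple on the left and a ring bond on the right, N2-C8 gains double-bond character, and C8-N1 is double on the left and a ring bond on the right.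

The drawing leaves open the height of the climb and the place of the transition state, so the path itself is the thing to follow, from the reactant end onward. For the energies, unless something else is named, an energy here is an electronic energy at B3LYP-D3(BJ)/def2-SVP in the gas phase and a barrier is counted from the minimum at the reactant end of the path. For the bonds, the bond orders are of Wiberg's kind, in the IAO basis and the charges are IAO charges. The path has a single stage.

Where does the transition state lie? 15% of the stretch of the path in which the bonds change lies before the transition state. How high does it stand? The calculation gives a barrier of 5.2 kcal/mol above the minimum at the reactant end of the path, in electronic energy at B3LYP-D3(BJ)/def2-SVP in the gas phase. Beside it goes a barrier of 4.0 kcal/mol above the minimum at the reactant end of the path, in electronic energy at ωB97M-V/def2-TZVP//B3LYP-D3(BJ)/def2-SVP in the gas phase. How far along is the forming bond C6-N1 at that saddle point? At the transition state the forming bond stands at 11% of its change in bond order; under 40% counts as early and over 60% as late, so it is early; the per cent of the stretch measures something else, the place on the way.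

Stay with C6 and N1 on the way onward. 25% of the way along the stretch of the path in which the bonds change, the electronic energy at B3LYP-D3(BJ)/def2-SVP in the gas phase lies 4.8 kcal/mol above the minimum at the reactant end of the path; C6-N1 measures 2.36 Å (bond order 0.25). At which place on the stretch has C6-N1 made half of its change? C6-N1 has made half of its change by 55% of the stretch of the path in which the bonds change.

Read C6-N1 once more. 97% of the way along the stretch of the path in which the bonds change, the electronic energy at B3LYP-D3(BJ)/def2-SVP in the gas phase lies 37.2 kcal/mol below the minimum at the reactant end of the path; C6-N1 measures 1.50 Å (bond order 1.08). From the point at 97% of that stretch the energy has 15.0 kcal/mol yet to fall to the minimum at the product end of the path. The step comes out with a -52.2 kcal/mol reaction energy between the minima at the two ends of the path, in electronic energy at B3LYP-D3(BJ)/def2-SVP in the gas phase.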